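At the reactant end two molecules lie side by side with every bond still as drawn: `CC(=O)[CH:7]=[N+:6]=[N-:8]` and `CS(=O)(=O)/[CH:4]=[CH:2]/C`. In the diazo compound, C7 carries the acetyl group and a hydrogen, and it is joined to N6, which in turn is joined to the terminal N8. As drawn, N6 bears the positive formal charge and N8 the negative one. In the alkene, C4 carries the methylsulfonyl group and C2 carries a methyl group, and the two substituents stand trans across the double bond.

What must happen to reach `CC(=O)[C@H:7]1[N:6]=[N:8][C@H:4](S(C)(=O)=O)[C@H:2]1C`? Two bonds form: C7-C2 forms, and N8-C4 forms. C7-N6 drops to a single bond and C2-C4 drops to a single bond. The product ring, as drawn, has five members, and a nitrogen-nitrogen double bond remains in it. The reacting atoms C7, N6, N8, C4 and C2 make up a ring of five atoms at the transition state, with the acetyl carbonyl group s-cis to the C7-N6 bond.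

Several things are open. Where do the atoms stand near the start of the stretch in which the bonds change, and what does the energy amount to there? Where on that stretch does the transition state lie? Does the path pass through one stage or through several? How high is the barrier?

Two conventions come in here. For all that follows, bond orders are Wiberg bond orders in the IAO basis. For the energies, barriers are counted from the complex of the two partners; unless something else is named they are given in electronic energy, in the gas phase, at B3LYP-D3(BJ)/def2-SVP.

The place to look now is the pair of gaps between the molecules, one from C7 to C2 and one from N8 to C4. In the calculation, at 3% of the stretch of the path in which the bonds change the electronic energy at B3LYP-D3(BJ)/def2-SVP in the gas phase is 11.2 kcal/mol above the complex of the two partners, with C7-C2 at 2.64 Å (bond order 0.06), N8-C4 at 2.63 Å (0.05).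

Where is the top of the path? According to the computed path, the transition state lies at 43% of the stretch of the path in which the bonds change. By another measure, judged by how far the bond changes have come, the transition state is early.

Is there a resting place anywhere between the two ends? As for the form of the profile, the path runs in one stage.

Next, look at the same two contacts a little beyond the top, where each end of the alkene has come closer to its partner atom in the diazo compound. There, at 49% of the stretch of the path in which the bonds change the electronic energy at B3LYP-D3(BJ)/def2-SVP in the gas phase is 22.1 kcal/mol above the complex of the two partners, with C7-C2 at 2.08 Å (bond order 0.51), N8-C4 at 2.18 Å (0.41).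

How does each new bond mark its own midpoint? For the carbon-carbon contact, C7-C2 is half changed at 47% of the stretch of the path in which the bonds change. For the nitrogen-carbon contact, N8-C4 is half changed at 55% of that stretch.

What remains is the height of the climb. The optimised saddle point stands for a 22.7 kcal/mol barrier in electronic energy above the complex of the two partners at B3LYP-D3(BJ)/def2-SVP in the gas phase. On the same geometries, a second treatment of the energy yields a 25.4 kcal/mol barrier in electronic energy above the complex of the two partners at ωB97M-V/def2-TZVP//B3LYP-D3(BJ)/def2-SVP in the gas phase.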